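Which bonds, by atom label, have to be made and broken in `C/[N:1]=[C:8](\C(F)(F)F)[CH-:2][N+:6]#[C:7]C1CC1>>C[n:1]1[c:8](C(F)(F)F)[cH:2][n:6][c:7]1C1CC1`?

The step drawn here, read from left to right, is a ring closure of a C-imidoyl nitrile ylide to an imidazole.

C7-N1 is the one bond that has to be made, and no pair of bonded atoms comes apart. Each side holds one molecule, and the two are isomers. The molecule on the left is an open chain with two formal charges: a minus on C2, a plus on N6. In it, N1 is double-bonded to C8, C8 is single-bonded to C2, and N6 is triple-bonded to C7. The chain of reacting atoms runs N1, C8, C2, N6, C7, and the new bond joins its two ends, so a five-membered ring closes. The molecule on the right is neutral, with both formal charges gone. In a drawing of its ring with localised double bonds, C8-N1 drops to a single bond and C2-C8 rises to a double bond, while C7-N6 stands as a double bond in place of the triple bond. A methyl group sits on N1, a trifluoromethyl group on C8, a cyclopropyl group on C7, and one hydrogen on C2. N1 becomes the substituted ring nitrogen, and N6 the ring nitrogen that carries no substituent.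

The level is B3LYP-D3(BJ)/def2-SVP in the gas phase, for geometries and harmonic frequencies too; in this class one molecule becomes another; the two reaction energies told here are taken between the reactant and the product, each at its lowest located minimum, as the product side's energy less the reactant side's; for the free energies every species is an ideal gas at 1 atm and 298.15 K; the entropy term is minus the temperature times the change of entropy, product side less reactant side, a plus sign for entropy lost.

This step has an electronic reaction energy of -61.8 kcal/mol; in free energy it stands at -58.7 kcal/mol: a correction of +3.1 kcal/mol.

The entropy term, taken alone, is +1.2 kcal/mol: the number of molecules does not change, so translation stays and most of rotation too; zero-point energy and thermal enthalpy account for the other +1.9 kcal/mol of the correction.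

Taking every class together, over 17,607 computed steps in which one molecule becomes another, none larger than 26 non-hydrogen atoms, the median of the corrections is +0.1 kcal/mol and four in five fall between -1.6 kcal/mol and +3.1 kcal/mol; for a step whose class is not counted, that gives the rule by the count of molecules: the electronic reaction energy as it stands, margin 3.0 kcal/mol.

Taken by itself, this class has 77 counted steps with a median correction of +4.9 kcal/mol, and +3.8 kcal/mol to +5.8 kcal/mol holds four in five; this step lies under that range.

The reaction energy in free energy of a further step of this class is estimated as its electronic reaction energy plus 4.9 kcal/mol, the margin being 1.1 kcal/mol (how far that range reaches from its median: at least four in five of the counted steps stay within that margin); the margins told here describe the correction's spread, not the reaction energy's accuracy.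

On this step the rule by the count of molecules adds nothing: -61.8 kcal/mol against -58.7 kcal/mol computed, 3.1 kcal/mol apart, outside the count's margin of 3.0 kcal/mol.

The class's rule on this step: -61.8 kcal/mol plus 4.9 kcal/mol gives -56.9 kcal/mol, which lies 1.8 kcal/mol from the computed -58.7 kcal/mol, outside the class's margin of 1.1 kcal/mol; of the two the class's rule lands nearer. This step's electronic reaction energy is better taken from ωB97M-V/def2-TZVP, which on the same geometries gives -69.3 kcal/mol.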